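What does it mean to quote the barrier for this ring losing sulfur dioxide, and how high is it?

Start with the drawing: `O=[S@:1]1[CH2:9][CH:3]=[CH:8][C@@H:4](c2ccc(C(F)(F)F)cc2)[O:5]1>>O=[S:1]=[O:5].FC(F)(F)c1ccc(/[CH:4]=[CH:8]/[CH:3]=[CH2:9])cc1`. C4 carries the aryl ring with its trifluoromethyl group and is bonded to the ring oxygen O5. C9 is a methylene end bonded to S1, and S1 also carries an oxygen outside the ring. C3 and C8 share the ring's double bond.

The step drawn here, read from left to right, is a retro-hetero-Diels-Alder loss of sulfur dioxide from a sultine to a diene.

Reading across the arrow, C9-S1 breaks and C4-O5 breaks. C9-C3, C8-C4 and O5-S1 each rise to a double bond, and C3-C8 drops to a single bond.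

The forecaster reasoned that the carbon-oxygen bond breaks at a benzylic carbon. It expected the new C4-C8 double bond to conjugate with the arene and to stabilise the transition state. The forecaster thought the carbon-sulfur bond at C9 weak and sulfur dioxide a very good leaving fragment. It concluded that both breaking bonds would be activated in the same direction. The new pi bonds and the second sulfur-oxygen double bond were expected to fall just short of repaying the sigma bonds lost. The forecaster judged that aryl conjugation would narrow that gap. It concluded that the fragmentation would cost energy.

Now to the numbers, for one saddle point can be quoted as several, all correct. What follows is electronic energy at ωB97M-V/def2-TZVP on geometries from B3LYP-D3(BJ)/def2-SVP in the gas phase wherever nothing else is named, with each barrier counted from the reactant at its lowest located minimum.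

The starting figure is a 20.5 kcal/mol barrier in electronic energy above the reactant at its lowest located minimum at ωB97M-V/def2-TZVP//B3LYP-D3(BJ)/def2-SVP in the gas phase. The blind forecast of 17.0 kcal/mol for the barrier in electronic energy above the reactant at its lowest located minimum at ωB97M-V/def2-TZVP//B3LYP-D3(BJ)/def2-SVP in the gas phase came out 3.5 kcal/mol too low.

Zero-point energy is the vibrational energy a molecule keeps even in its lowest vibrational state. With that term included, the saddle point stands at an 18.9 kcal/mol barrier in electronic energy with zero-point energy above the reactant at its lowest located minimum at ωB97M-V/def2-TZVP//B3LYP-D3(BJ)/def2-SVP in the gas phase. Enthalpy shows a 19.1 kcal/mol barrier in enthalpy above the reactant at its lowest located minimum at ωB97M-V/def2-TZVP//B3LYP-D3(BJ)/def2-SVP in the gas phase. Free energy with harmonic modes shows an 18.1 kcal/mol barrier in free energy (harmonic, 1 atm) above the reactant at its lowest located minimum at ωB97M-V/def2-TZVP//B3LYP-D3(BJ)/def2-SVP in the gas phase. Treating the low modes after Grimme gives an 18.5 kcal/mol barrier in free energy (low modes after Grimme, 1 atm) above the reactant at its lowest located minimum at ωB97M-V/def2-TZVP//B3LYP-D3(BJ)/def2-SVP in the gas phase. On the other standard state, the harmonic treatment gives an 18.1 kcal/mol barrier in free energy (harmonic, 1 M) above the reactant at its lowest located minimum at ωB97M-V/def2-TZVP//B3LYP-D3(BJ)/def2-SVP in the gas phase. The Grimme treatment there comes to an 18.5 kcal/mol barrier in free energy (low modes after Grimme, 1 M) above the reactant at its lowest located minimum at ωB97M-V/def2-TZVP//B3LYP-D3(BJ)/def2-SVP in the gas phase.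

The step ends on a 2.8 kcal/mol reaction energy in electronic energy between the minima at the two ends of the path at ωB97M-V/def2-TZVP//B3LYP-D3(BJ)/def2-SVP in the gas phase. The path shows a 4.4 kcal/mol reaction energy in electronic energy between the minima at the two ends of the path at B3LYP-D3(BJ)/def2-SVP in the gas phase. The reaction carries a 5.3 kcal/mol reaction energy in electronic energy between the separate, relaxed molecules of the two sides at ωB97M-V/def2-TZVP//B3LYP-D3(BJ)/def2-SVP in the gas phase. The blind forecast of 5.0 kcal/mol for the reaction energy in electronic energy between the separate, relaxed molecules of the two sides at ωB97M-V/def2-TZVP//B3LYP-D3(BJ)/def2-SVP in the gas phase came out 0.3 kcal/mol too low, which counts as a hit.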